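Methyl groups and single hydrogens sit on both reacting carbons of this step, `C[O:6][CH:7](C)[O:3][CH:8](C)C>>C[CH:7]=[O:3].C[O:6][CH:8](C)C`. Steps of two public data sets, computed anew, with the same pattern of forming, breaking and order-changing bonds between the same elements make up its class. The reactant `C[O:6][CH:7](C)[O:3][CH:8](C)C` is a mixed acetal of acetaldehyde, one neutral open-chain molecule with no ring as drawn. Its carbon C7 bears one methyl group, one hydrogen and two oxygens, O6 and O3. Beyond C7, O6 carries a methyl group, which makes it the oxygen of a methoxy group. Beyond C7, O3 carries C8, the central carbon of an isopropyl group, and C8 bears two methyl groups and one hydrogen. C7 thus stands between the two oxygens, and O3 stands between C7 and C8. No bond joins C8 to O6 in the reactant.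

One molecule gives two in this step. The isopropyl group passes from one oxygen to the other: C8-O6 forms and C8-O3 breaks. C7-O6 breaks as well, and C7-O3 rises to a double bond. That makes two bonds broken, one formed and one raised in order, all among the same four atoms. At the saddle point these reacting atoms, C7, O6, C8 and O3, form a ring of four atoms. No bond to hydrogen stands among the changes, and the methyl groups on C7, C8 and O6 stay in place. New in the products are the carbonyl group of acetaldehyde, `CC=O`, and the ether oxygen O6 of `C[O:6][CH:8](C)C`, which now bears its methyl group and C8. Gas phase, electronic energies, barriers from the minimum at the reactant end of the path; the geometries come from B3LYP-D3(BJ)/def2-SVP. -1.1 kcal/mol: by so much this step's barrier moves from B3LYP/def2-SVP, 70.8 kcal/mol, to B3LYP-D3(BJ)/def2-SVP, 69.7 kcal/mol. Its class, 112 steps computed alike, has a median of -0.7 kcal/mol for that change, with eight of ten from -1.5 kcal/mol to -0.1 kcal/mol: this step lies inside that span. For a next step of this class computed alike: add the class's median to the barrier at B3LYP/def2-SVP and allow for 0.8 kcal/mol: in eight of ten or more of these steps the sum lay that near the barrier at B3LYP-D3(BJ)/def2-SVP. On this step itself 70.8 kcal/mol with the median added gives 70.1 kcal/mol, 0.4 kcal/mol from the 69.7 kcal/mol at B3LYP-D3(BJ)/def2-SVP: within that allowance; with nothing added the two barriers lie 1.1 kcal/mol apart; this step is one of the 112 steps counted.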